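The question is how high the barrier of the step `O=C[C@H]1[C@H](c2ccccc2)[C@@H:7]2[CH:3]=[CH:1][C@H:5]1[C:2](=O)[O:8]2>>O=[C:2]=[O:8].O=C[C@H]1[C@H](c2ccccc2)[CH:7]=[CH:3][CH:1]=[CH:5]1` stands, and how its value depends on the kind of energy and the level of theory.

In the reactant, a six-membered carbon ring carries an aldehyde group on the ring carbon next to C5 and a phenyl group on the ring carbon next to C7. C5 and C7 flank the double bond between C1 and C3. They are bridged by C2, which bears a carbonyl oxygen, and O8. The bonds C5-C2 and C7-O8 break, and the bridge leaves the ring. O8-C2 gains double-bond character, C5-C1 and C3-C7 rise to double bonds, and C1-C3 drops to a single bond. The step drawn here, read from left to right, is a retro-Diels-Alder loss of carbon dioxide from the bicyclic adduct of a 2-pyrone and an alkene.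

From the structures one would expect a barrier typical of concerted extrusions from bicyclic frameworks with one alkene. The forecaster reasoned that allylic character developing at C7 should bring that value down a little. The forecaster expected the products to lie below the reactant in electronic energy. It reasoned that the loss of a very stable linear molecule should release energy, and that trading two sigma bonds for new pi bonds should limit the gain.

Unless something else is named, an energy here is an electronic energy at ωB97M-V/def2-TZVP on geometries from B3LYP-D3(BJ)/def2-SVP in the gas phase, and a barrier is counted from the reactant at its lowest located minimum. The calculation arrives at a barrier in electronic energy above the reactant at its lowest located minimum at ωB97M-V/def2-TZVP//B3LYP-D3(BJ)/def2-SVP in the gas phase that comes to 37.6 kcal/mol. The blind forecast of 31.0 kcal/mol for the barrier in electronic energy above the reactant at its lowest located minimum at ωB97M-V/def2-TZVP//B3LYP-D3(BJ)/def2-SVP in the gas phase was 6.6 kcal/mol too low.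

Next in the series of energies stands a barrier in electronic energy with zero-point energy above the reactant at its lowest located minimum at ωB97M-V/def2-TZVP//B3LYP-D3(BJ)/def2-SVP in the gas phase that comes to 35.0 kcal/mol. The enthalpy of activation is the difference in enthalpy between the saddle point and the reactant, which takes in the zero-point energy and the thermal energy of motion. For this quantity the step has a barrier in enthalpy above the reactant at its lowest located minimum at ωB97M-V/def2-TZVP//B3LYP-D3(BJ)/def2-SVP in the gas phase that comes to 35.4 kcal/mol. The series continues with a barrier in free energy (harmonic, 1 atm) above the reactant at its lowest located minimum at ωB97M-V/def2-TZVP//B3LYP-D3(BJ)/def2-SVP in the gas phase that comes to 34.5 kcal/mol, and the other standard state gives a barrier in free energy (harmonic, 1 M) above the reactant at its lowest located minimum at ωB97M-V/def2-TZVP//B3LYP-D3(BJ)/def2-SVP in the gas phase that comes to 34.5 kcal/mol. Treating the low modes differently leads to a barrier in free energy (low modes after Grimme, 1 atm) above the reactant at its lowest located minimum at ωB97M-V/def2-TZVP//B3LYP-D3(BJ)/def2-SVP in the gas phase that comes to 34.6 kcal/mol, and the other standard state there gives a barrier in free energy (low modes after Grimme, 1 M) above the reactant at its lowest located minimum at ωB97M-V/def2-TZVP//B3LYP-D3(BJ)/def2-SVP in the gas phase that comes to 34.6 kcal/mol. Going from electronic energy to enthalpy at B3LYP-D3(BJ)/def2-SVP in the gas phase lowers the barrier, counted from the reactant at its lowest located minimum, by 2.2 kcal/mol. Going from electronic energy to free energy (harmonic, 1 atm) at B3LYP-D3(BJ)/def2-SVP in the gas phase lowers the barrier, counted from the reactant at its lowest located minimum, by 3.1 kcal/mol.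

Turning to other levels of theory, keeping the structures of the saddle point and of the minima on both sides as B3LYP-D3(BJ)/def2-SVP gave them, the barrier in electronic energy above the reactant at its lowest located minimum in the gas phase is 30.5 kcal/mol at B3LYP-D3(BJ)/def2-SVP, 29.7 kcal/mol at B3LYP-D3(BJ)/6-31G(d), 28.2 kcal/mol at B3LYP-D3(BJ)/def2-TZVP and 37.6 kcal/mol at ωB97M-V/def2-TZVP. Set against the level of the geometries, in electronic energy in the gas phase, the change from B3LYP-D3(BJ)/def2-SVP to B3LYP-D3(BJ)/6-31G(d)//B3LYP-D3(BJ)/def2-SVP moves the barrier, counted from the reactant at its lowest located minimum, by 0.8 kcal/mol, which counts as about the same. In electronic energy in the gas phase, the change from B3LYP-D3(BJ)/def2-SVP to B3LYP-D3(BJ)/def2-TZVP//B3LYP-D3(BJ)/def2-SVP lowers the barrier, counted from the reactant at its lowest located minimum, by 2.3 kcal/mol.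

The path ends at a reaction energy in electronic energy between the minima at the two ends of the path at ωB97M-V/def2-TZVP//B3LYP-D3(BJ)/def2-SVP in the gas phase that comes to -6.2 kcal/mol. The level of the geometries has a reaction energy in electronic energy between the minima at the two ends of the path at B3LYP-D3(BJ)/def2-SVP in the gas phase that comes to -9.4 kcal/mol. The separated products reach a reaction energy in electronic energy between the separate, relaxed molecules of the two sides at ωB97M-V/def2-TZVP//B3LYP-D3(BJ)/def2-SVP in the gas phase that comes to -3.0 kcal/mol. The blind forecast of -14.0 kcal/mol for the reaction energy in electronic energy between the separate, relaxed molecules of the two sides at ωB97M-V/def2-TZVP//B3LYP-D3(BJ)/def2-SVP in the gas phase was 11.0 kcal/mol too low.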